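`COc1ccc(/[CH:8]=[CH:9]/[O:6][CH2:7][C:1]#[CH:5])cc1>>COc1ccc([C@H:8]([CH:5]=[C:1]=[CH2:7])[CH:9]=[O:6])cc1`

`CC(C)(C)/[CH:8]=[CH:9]/[O:6][CH2:7][C:1]#[CH:5]>>CC(C)(C)[C@H:8]([CH:5]=[C:1]=[CH2:7])[CH:9]=[O:6]`

Read from left to right, both reactions drawn here are of one class: each is a propargyl Claisen-type [3,3]-sigmatropic rearrangement to an allene.

Same in both: the 4-methoxyphenyl member and the tert-butyl member each start from a propargyl vinyl ether. O6 links the alkene carbon C9 to the propargylic carbon C7. C8 is the other alkene carbon, and C7 carries the alkyne C1 and C5, with C5 as its terminal carbon. Reading along the chain gives C8, C9, O6, C7, C1, C5, and at the transition state these six reacting atoms form a ring.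

The bond changes are identical for both: C8-C5 forms, joining the two chain ends, and O6-C7 breaks. C9-O6 rises to a double bond and C8-C9 drops to a single bond. C7-C1 rises to a double bond; C1-C5, triple in the reactant, is a double bond in the product.

One thing differs: the group on C8, which is 4-methoxyphenyl in the 4-methoxyphenyl member and tert-butyl in the tert-butyl member. It sits directly on a reacting atom, one that gains a bond.

Each product is an aldehyde, with C9 as the carbonyl carbon and O6 as its oxygen. C8 now carries a hydrogen, the varied group, C9 and the allene C5, C1, C7, which ends in a methylene at C7.

Gaps of 1.0 kcal/mol or less are left uncalled; one set of geometries, from the gas phase, serves both media; the kind of energy and the level stay the same throughout: electronic energy, at B3LYP-D3(BJ)/def2-SVP; either member's barrier starts from the reactant at its lowest located minimum.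

The barriers in the gas phase are 26.2 kcal/mol for the 4-methoxyphenyl member and 28.0 kcal/mol for the tert-butyl member: the 4-methoxyphenyl member has the lower barrier, by 1.8 kcal/mol.

In a conductor-like polarizable continuum model of toluene, the 4-methoxyphenyl member has a barrier of 26.7 kcal/mol and the tert-butyl member one of 28.0 kcal/mol: the two lie 1.3 kcal/mol apart, and the 4-methoxyphenyl member has the lower barrier.

The change from the gas phase to the conductor-like model of toluene moves the 4-methoxyphenyl member's barrier by +0.5 kcal/mol and the tert-butyl member's by 0.0 kcal/mol; the gap between the two, counted as the tert-butyl member's barrier less the 4-methoxyphenyl member's, changes from +1.8 kcal/mol to +1.3 kcal/mol, by 0.5 kcal/mol.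

Over 79 counted pairs, made of 54 reactions of this class, a gap moves by 0.2 kcal/mol in the median where a barrier moves by 0.3 kcal/mol (sizes alone), and by 0.3 kcal/mol or less in eight pairs of ten; counted over the 64 pairs whose gap is called in the gas phase: the same order in the conductor-like model of toluene in 64, the other order in none, too close to call in none; this pair is among those counted.

Turning to a further pair of the class, what the gap is in the gas phase serves as the estimate in the conductor-like model of toluene, and eight of ten stay within 0.3 kcal/mol of that; against a gap's 0.2 kcal/mol, a barrier's own median move is 0.3 kcal/mol: more, but not twice as much; these numbers are on the change of medium alone, not on how true the continuum model is.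

This pair's own move of the gap, 0.5 kcal/mol, lies beyond the 0.3 kcal/mol that covers eight cases of ten; and the order stands: the lower barrier is the 4-methoxyphenyl member's in the gas phase and in the conductor-like model of toluene.

How often such an estimate holds was counted on some computed cases of the class; for further cases it may hold less often.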